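Notes to self, starting at the reactant end, where the two partners are still separate molecules and every bond is as drawn. One partner is `CC[C:3](C)=[N+:1]=[N-:2]`. In it C3 carries an ethyl and a methyl group and is double-bonded to N1, which bears the formal positive charge. N1 is double-bonded to the terminal N2, which bears the formal negative charge. The other partner is `O=[N+]([O-])[CH:9]=[CH2:7]`. Here C9 holds the nitro group and is double-bonded to the methylene carbon C7.

The product is `CC[C@@:3]1(C)[N:1]=[N:2][CH2:7][C@@H:9]1[N+](=O)[O-]`, a ring of five atoms as drawn: C3, N1, N2, C7, C9. Reading the two sides against each other gives the bookkeeping. C3-C9 forms. N2-C7 forms. C3-N1 drops to a single bond, and C9-C7 drops to a single bond. N1 and N2 stay double-bonded in the drawing and the formal charges are gone. C3 and C9 both end up as stereocentres. At the saddle point the reacting atoms make a ring of five atoms.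

Questions to carry along the path. How many stages does it have? Where on it does the transition state lie? How high is the climb? Where do the two new bonds stand at the points I look at?

Conventions, so I do not have to look them up again: by bond order is meant the Wiberg bond order in the IAO basis, by charge the IAO charge. For the energies, the level is B3LYP-D3(BJ)/def2-SVP in the gas phase and the energies are given in electronic energy, unless something else is named; a barrier is counted from the complex of the two partners.

On the number of stages, the path has a single stage. As for the top of the climb, the transition state lies at 43% of the stretch of the path in which the bonds change, and judged by how far the bond changes have come, the transition state is early.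

The height of that top comes out as a 9.7 kcal/mol barrier in electronic energy above the complex of the two partners at B3LYP-D3(BJ)/def2-SVP in the gas phase. A single-point check on the same geometry yields a 10.2 kcal/mol barrier in electronic energy above the complex of the two partners at ωB97M-V/def2-TZVP//B3LYP-D3(BJ)/def2-SVP in the gas phase.

Now the molecule itself. The place to look at is the pair of contacts that close the ring, the carbon-carbon one at the nitro-bearing end and the nitrogen-carbon one at the methylene end. In the middle of the stretch, at 50% of the stretch of the path in which the bonds change the electronic energy at B3LYP-D3(BJ)/def2-SVP in the gas phase is 9.3 kcal/mol above the complex of the two partners, with C3-C9 at 2.26 Å (bond order 0.36), N2-C7 at 2.03 Å (0.48).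

How does each of the two new bonds progress by its own measure? In the computed bond orders, C3-C9 reaches half of its change at 59% of the stretch of the path in which the bonds change, while N2-C7 reaches half of its change at 53% of that stretch.

What remains is the product end. The things to check there are the same two distances, set against ordinary single-bond lengths, and the energy relative to the starting complex. Close to the end of the ring closure, at 98% of the stretch of the path in which the bonds change the electronic energy at B3LYP-D3(BJ)/def2-SVP in the gas phase is 21.0 kcal/mol below the complex of the two partners, with C3-C9 at 1.71 Å (bond order 0.86), N2-C7 at 1.53 Å (0.95).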